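Student: When `N#CC#[N+][O-]` adds to `O=C1C=CC(=O)C(F)=C1`, how does the new ring close, and where on the way does the energy top out?

Tutor: Let us start with what the drawings show. In `N#C[C:6]#[N+:3][O-:7]` three reacting atoms stand in a row: the carbon C6, the nitrogen N3 with a formal positive charge, and the oxygen O7 with a formal negative charge. C6 carries a cyano group on its other side, and O7 is a chain end with nothing beyond N3 attached to it. The partner, `O=C1C=C(F)C(=O)[CH:9]=[CH:5]1`, is a six-membered ring with two carbonyl groups and two carbon-carbon double bonds. One of these double bonds bears a fluorine. The other one, C5-C9, bears only hydrogens, and each of its carbons sits next to a carbonyl carbon. The carbonyl group beside C9 is the one whose other neighbour is the fluorinated carbon; the carbonyl group beside C5 is joined on its other side to the unsubstituted carbon of the fluorinated double bond.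

Now the product, `N#C[C:6]1=[N:3][O:7][C@@H:9]2C(=O)C(F)=CC(=O)[C@H:5]12`. C6-C5 forms and O7-C9 forms. The triple bond C6-N3 drops to a double bond, and C5-C9 drops to a single bond. The reacting atoms C6, N3, O7, C9 and C5 make up a ring of five atoms.

That leaves three questions which the drawings cannot answer. How high is the climb? Where along the way does the transition state lie? Do the bonds change in one go, or is there a pause in between?

Two conventions come in here, and then we walk. On energies, what follows is electronic energy at B3LYP-D3(BJ)/def2-SVP in the gas phase wherever nothing else is named, with each barrier counted from the complex of the two partners. On bonding, the bond orders are of Wiberg's kind, in the IAO basis.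

Look at the two gaps that have to close, the one from C6 to C5 and the one from O7 to C9. In the calculation, at 1% of the stretch of the path in which the bonds change the electronic energy at B3LYP-D3(BJ)/def2-SVP in the gas phase is 7.7 kcal/mol above the complex of the two partners, with C6-C5 at 2.57 Å (bond order 0.05), O7-C9 at 2.58 Å (0.05).

Keep your eye on the same two gaps and move on to the top of the profile, where at 33% of that stretch the energy is 14.4 kcal/mol, with C6-C5 at 2.16 Å (bond order 0.31), O7-C9 at 2.32 Å (0.21). As for the place of that summit, judged by how far the bond changes have come, the transition state is early.

What of the pause you may be wondering about? The computed path has a plain answer: along the path the bonds change in one stage.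

If you want a marker for each new bond by itself, C6-C5 is half changed at 45% of the stretch of the path in which the bonds change, and O7-C9 is half changed at 58% of that stretch.

That leaves the height of the climb as a single figure. The path we walked has a 14.4 kcal/mol barrier in electronic energy above the complex of the two partners at B3LYP-D3(BJ)/def2-SVP in the gas phase. A second energy evaluation on the same geometries yields a 16.3 kcal/mol barrier in electronic energy above the complex of the two partners at ωB97M-V/def2-TZVP//B3LYP-D3(BJ)/def2-SVP in the gas phase.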